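Let us begin with what the forecaster could see, and what it could not. It had the structures, the list of bonds that change, the level and the medium. It had no number from the calculation. You start from the same place, so look at the reaction as drawn: `[H]/N=[CH:1]\[C:3](N)=[CH:2]/[NH2:5]>>N[C:3]#[CH:2].[H]/N=[CH:1]\[NH2:5]`.

Read the left side atom by atom. C1 is double-bonded to a nitrogen and single-bonded to C3. C3 bears an amino group and a double bond to C2. C2 bears the amino nitrogen N5. On the right you find two fragments, one holding C3 and C2, the other holding C1 and N5. What must happen to get there? N5-C1 forms, C3-C1 breaks, N5-C2 breaks, and C3-C2 rises to a triple bond. At the transition state the reacting atoms C1, C3, C2 and N5 make a ring of four atoms.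

How would you reason from there? The forecaster reasoned that a four-centre shift of this kind should have no favourable orbital overlap pattern. It thought the products would give no help either. The forecaster judged the step to be uphill, since the conjugated chain would be lost and a linear triple-bond unit would have to be built from a bent alkene. The forecaster thought the amino group on C3 and the imine nitrogen on C1 would only trim the cost. It reasoned that an uphill step through a four-centre geometry should push the transition state toward the product side. At that point N5-C2 should be substantially stretched and N5-C1 should be on its way to forming. It guessed a figure for the barrier and one distance each for N5-C1 and N5-C2, and it expected a late transition state.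

Now to the calculation, and to the climb. For the energies in this case, barriers are counted from the minimum at the reactant end of the path; unless something else is named they are given in electronic energy, in the gas phase, at ωB97M-V/def2-TZVP//B3LYP-D3(BJ)/def2-SVP. With the saddle point and the minima on both sides kept as optimised at B3LYP-D3(BJ)/def2-SVP, the barrier in electronic energy above the minimum at the reactant end of the path in the gas phase comes to 88.1 kcal/mol at B3LYP-D3(BJ)/def2-SVP, 90.0 kcal/mol at M06-2X/def2-TZVP and 89.2 kcal/mol at ωB97M-V/def2-TZVP. The blind forecast of 72.0 kcal/mol for the barrier in electronic energy above the minimum at the reactant end of the path at ωB97M-V/def2-TZVP//B3LYP-D3(BJ)/def2-SVP in the gas phase was 17.2 kcal/mol too low. For the step as a whole the calculation has a 28.0 kcal/mol reaction energy in electronic energy between the minima at the two ends of the path at ωB97M-V/def2-TZVP//B3LYP-D3(BJ)/def2-SVP in the gas phase.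

What does the ring look like at the top? Take the forming bond, where the path ends with an N5-C1 distance of 1.36 Å at the product end of the path and the saddle point has an N5-C1 distance of 1.51 Å at the transition state. The forecast of 1.85 Å for N5-C1 was 0.34 Å too long. Next comes the bond that N5 leaves: the optimised reactant has an N5-C2 distance of 1.36 Å at the reactant end of the path, and the saddle point has an N5-C2 distance of 2.02 Å at the transition state. The forecast of 1.70 Å for N5-C2 was 0.32 Å too short. That leaves the carbon framework, with a C3-C1 distance of 1.46 Å at the reactant end of the path and then a C3-C1 distance of 1.75 Å at the transition state.

How far have the bonds come at that point? You need the yardstick: the charges are IAO charges and the bond orders are of Wiberg's kind, in the IAO basis, at B3LYP-D3(BJ)/def2-SVP. Start with the charges on two ring atoms. C2 carries 0.00 e on C2 at the reactant end of the path and -0.21 e on C2 at the transition state. C1 carries 0.01 e on C1 at the reactant end of the path and 0.13 e on C1 at the transition state.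

Then the bonds. The saddle point has N5-C1 with a bond order of 0.89, N5-C2 with a bond order of 0.40 and C3-C1 with a bond order of 0.58. The same structure has C3-C2 with a bond order of 1.95. For the two bonds that break, the bond order of N5-C2 at the transition state, 0.40, is smaller than that of C3-C1, 0.58.

What does that come to as progress along each bond? N5-C1 has made 72% of its change in bond order at the transition state. N5-C2 has made 67% of its change in bond order. C3-C1 has made 47% of its change in bond order. Set side by side, at the transition state, C3-C1 is less advanced than N5-C1, and at the transition state, C3-C1 is less advanced than N5-C2. Over the whole ring, the three forming and breaking bonds have made 62% of their change in bond order on average at the transition state, with a synchronicity of 0.88 at the transition state. The blind forecast that the transition state would be late holds: this is a late transition state.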